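`C[c:6]1[n:8][n:5][n:9](-c2cccc(-c3ccc(F)cc3)c2)[n:2]1`

Two groups sit on the ring of the starting tetrazole: a methyl group on C6 and an aryl group on N9. That aryl group is a phenyl ring bonded to N9, and it carries a para-fluorophenyl ring at the position meta to N9. With labels on the reacting atoms, the reaction as drawn is `C[c:6]1[n:8][n:5][n:9](-c2cccc(-c3ccc(F)cc3)c2)[n:2]1>>C[C:6]#[N+:2][N-:9]c1cccc(-c2ccc(F)cc2)c1.[N:8]#[N:5]`.

The step drawn here, read from left to right, is a loss of dinitrogen from a 2,5-disubstituted tetrazole to a nitrile imine.

The reactant is one neutral molecule, and its ring has five atoms: one carbon and four nitrogens. Going round the ring from the carbon, the atoms run C6, N8, N5, N9, N2 and back to C6. N8, N5 and N2 carry no substituent, so the two groups on C6 and N9 are the only ones on the ring. Two bonds of the ring break: C6-N8 and N9-N5. These two breaks cut out the neighbouring atoms N8 and N5, which leave as dinitrogen, and N5-N8 is drawn as a triple bond in that small molecule. No bond forms between atoms that were apart in the reactant: the ring opens and nothing new closes. What remains is an open chain that runs from C6 through N2 to N9. In it, C6-N2 is drawn as a triple bond, with the methyl group on C6. N2 bears a formal positive charge, and N9 bears a formal negative charge and the aryl group. One molecule on the left gives two on the right.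

Counted from the reactant at its lowest located minimum: electronic energies, gas phase, geometries from B3LYP-D3(BJ)/def2-SVP throughout. 39.1 kcal/mol at B3LYP-D3(BJ)/def2-SVP, 35.7 kcal/mol at B3LYP-D3(BJ)/def2-TZVP: this step's barrier moves by -3.4 kcal/mol between the two. For that change the class's median is -3.5 kcal/mol over 125 steps computed alike; eight of ten lie between -3.8 kcal/mol and -3.2 kcal/mol; this step lies inside that span. In eight of ten or more of these steps the class's median, added to the barrier at B3LYP-D3(BJ)/def2-SVP, gave the barrier at B3LYP-D3(BJ)/def2-TZVP to within 0.3 kcal/mol: on a next step of the class computed alike allow for that much. For this step the sum is 35.6 kcal/mol and the barrier at B3LYP-D3(BJ)/def2-TZVP 35.7 kcal/mol: 0.1 kcal/mol apart, within the allowance.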